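On the whiteboard we have `COC(=O)C[N+:9](=[CH2:4])[O-:8].C[C:3]([N+](=O)[O-])=[CH2:5]>>COC(=O)C[N:9]1[CH2:4][C@:3](C)([N+](=O)[O-])[CH2:5][O:8]1`. We read the bonds off the drawing: a nitrone bearing an ester-substituted methylene group meets a nitroalkene bearing a methyl group. Two bonds form, C4-C3 and O8-C5, and a ring of five atoms closes. We keep in mind that at the reactant end of the path the two partners lie side by side in one complex.

The Wiberg bond orders (IAO basis, at B3LYP-D3(BJ)/def2-SVP) of the bonds that change, each at the reactant end of the path, at the transition state and at the product end: C4-C3 0.02, 0.31, 0.95; O8-C5 0.04, 0.50, 0.96; C4-N9 1.59, 1.44, 1.01; C3-C5 1.83, 1.36, 0.97; N9-O8 1.29, 1.16, 0.96.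

O8-C5 joins the nitrone oxygen to the methylene end of the alkene, while C4-C3 joins the nitrone methylene carbon to the alkene carbon that carries the nitro and methyl groups. In the calculation, at the transition state O8-C5, which forms, has gone through 50% of its change in bond order, the most among the bonds that form or break, and C4-C3, which forms, through 32%, the least. The synchronicity at the transition state is 0.78: it is counted only over the bonds that form or break (C4-C3 and O8-C5), not over those that only change their order, and 1 would mean that all of them have gone through the same share of their change in bond order.

Again reactant end, transition state, product end of the path: the labelled atoms' IAO charges, at B3LYP-D3(BJ)/def2-SVP, in e: C4 -0.26, -0.17, -0.15; N9 0.29, 0.17, -0.07; O8 -0.50, -0.39, -0.31; C3 0.04, -0.02, 0.06; C5 -0.23, -0.16, -0.06.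

N9 is the nitrone nitrogen, drawn with a formal positive charge, placed between the methylene carbon, the oxygen and the chain that carries the ester group. For the labelled atoms we find that on the way to the transition state N9 has become more negative by 0.12 e: the largest such shift among the labelled atoms. By the transition state about half of the shift in charge on the labelled atoms has taken place. Reactant end of the path, transition state, product end: in that order, the sum of the Wiberg orders of the changing bonds that end at one atom: N9 (C4-N9 and N9-O8): 2.88, 2.60, 1.97, the transition state's neither the lowest nor the highest of the three by as much as 0.10.

For the endo approach of the nitrone and the nitroalkene, the computed climb to the ring of five reacting atoms comes out as a barrier of 4.7 kcal/mol in electronic energy above the separated molecules at ωB97M-V/def2-TZVP//B3LYP-D3(BJ)/def2-SVP in the gas phase.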